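Let us put both molecules on the board and read them as drawn. The acid is `C[C:6](=O)[OH:7]`: C6 is the carbonyl carbon, it carries a methyl group, a doubly bonded oxygen and the hydroxyl oxygen O7. The other molecule is `O[N:4]=[CH2:8]`: C8 is a methylene end, doubly bonded to N4, and N4 bears a hydroxyl group of its own. The product we are aiming at is `C[C:6](=O)[CH2:8][N:4](O)[OH:7]`. There C8 sits between C6 and N4, the acetyl unit is intact, and N4 now carries two hydroxyl groups, one of them being O7.

We can read the bookkeeping straight from that. C6-C8 forms. O7-N4 forms. C6-O7 breaks, so the hydroxyl group leaves the carbonyl carbon and ends up on nitrogen. C8-N4 drops to a single bond. The four reacting atoms C6, O7, N4 and C8 close a ring of four atoms at the transition state.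

What do we want to know? How high is the climb? Where on the path does the transition state lie? And of the two new bonds, does one of them change ahead of the other?

Two conventions, so that we all read the numbers alike. For the bonds, by bond order is meant the Wiberg bond order in the IAO basis, by charge the IAO charge. For the energies, what follows is electronic energy at B3LYP-D3(BJ)/def2-SVP in the gas phase wherever nothing else is named, with each barrier counted from the complex of the two partners.

Now we walk along the path from the reactant end. We stop at a point on the way up and look at three things in the ring: the distance from the carbonyl carbon to the methylene carbon, the distance from the hydroxyl oxygen to nitrogen, and the bond that holds the hydroxyl group on the acid. In the calculation, at 26% of the stretch of the path in which the bonds change the electronic energy at B3LYP-D3(BJ)/def2-SVP in the gas phase is 70.9 kcal/mol above the complex of the two partners, with C6-C8 at 1.88 Å (bond order 0.37), O7-N4 at 2.14 Å (0.09), C6-O7 at 1.59 Å (0.75).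

Next we move on toward the middle of the stretch and look at the same three contacts again, keeping an eye on where the hydroxyl oxygen stands between its old partner and its new one. Here at 50% of that stretch the energy is 82.4 kcal/mol, with C6-C8 at 1.68 Å (bond order 0.74), O7-N4 at 1.99 Å (0.45), C6-O7 at 1.81 Å (0.44).

Where is the top? The computed path says that the transition state lies at 46% of the stretch of the path in which the bonds change. The climb itself comes out as a barrier of 82.8 kcal/mol in electronic energy above the complex of the two partners at B3LYP-D3(BJ)/def2-SVP in the gas phase. A single-point energy on the same geometries yields a barrier of 87.3 kcal/mol in electronic energy above the complex of the two partners at ωB97M-V/def2-TZVP//B3LYP-D3(BJ)/def2-SVP in the gas phase.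

That leaves our question about the two new bonds. As for their sequence, along the path C6-C8 changes before O7-N4.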